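The structures as drawn are `c1(OC2CCCC2)c(cc(N)c(N(C[CH:3]=[CH2:4])C(=O)C)[c:7]1)C(=O)OC>>c12N(C[CH:3][CH2:4][c:7]1c(c(C(=O)OC)cc2N)OC1CCCC1)C(=O)C`. C7 is a ring carbon that carries the unpaired electron and bears no substituent. One ring neighbour of C7 holds the cyclopentyloxy group, and the ester group stands on the next ring carbon beyond it. The other ring neighbour of C7 holds the nitrogen that bears an acetyl group and an allyl group, and the amino group stands on the next ring carbon beyond that one. Within the allyl group, a methylene joins the nitrogen to C3, the inner alkene carbon, and C4 is the terminal methylene.

The change drawn is a closure of a six-membered ring by an aryl radical at an allyl group.

Between the two drawings, C4-C7 forms and C4-C3 turns into a single bond. In the product the unpaired electron sits on C3, and C7 bears C4 as its new substituent.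

What do the two bonds look like at the saddle point, set beside the two minima? The alkene unit of the reactant has C4-C3 measuring 1.32 Å in the path's first minimum. The computation shows C4-C7 at 2.33 Å at the saddle point, beside C4-C3 at 1.34 Å at the saddle. The closed ring has a C4-C7 separation of 1.51 Å at the product end, beside a C4-C3 length of 1.49 Å at the product end of the path.

How high is the barrier to this closure, and where does the step finish in energy?

Both geometries and energies were computed with the neural network potential OrbMol v2.

For the energies, barriers start from the minimum at the start of the path, in gas-phase electronic energy. The closure has a 3.9 kcal/mol barrier. For the whole step, the calculation arrives at a -40.2 kcal/mol reaction energy between the path's two minima. The path began from a single starting conformer. The potential was built to copy ωB97M-V with def2-TZVPD.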